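Start at the reacting atoms, as drawn in `Clc1ccc(-c2ccc[c:7]([N+:6]#[C-:2])c2)cc1>>Clc1ccc(-c2ccc[c:7]([C:2]#[N:6])c2)cc1`: ring carbon C7 carries N6, and N6 carries C2, the terminal carbon of the isocyano group. As drawn, from left to right, this step is a rearrangement of an isocyanide to a nitrile.

Reactant, then. The ring that holds C7 is a benzene ring with two substituents: the isocyano group on C7, and a para-chlorophenyl group on the ring carbon two positions along, so the two substituents stand meta to each other. On each side of C7 lies a ring carbon bearing hydrogen, and the aryl group is attached to the next ring atom beyond one of them. The second ring is a benzene ring as well, with chlorine para to the bond that joins the two rings. Each ring has four hydrogens. The chlorine and the bond between the rings are drawn identically on both sides of the arrow.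

Formal charges in the reactant: N6 is drawn with a plus, C2 with a minus, and a triple bond joins them. N6 has two neighbours, C7 and C2. C2 has one neighbour, N6, and bears no hydrogen.

One bond breaks and one forms between the labelled atoms. C7-N6 breaks. C7-C2 forms. The triple bond between the two atoms of the group is drawn on both sides of the arrow, so the same pair stays joined, and the change lies in which of the pair is attached to the ring.

New in the product: C7 bears C2, N6 is now the terminal atom, and neither carries a formal charge, which makes this a cyano group meta to the chlorophenyl group.

Counted from the reactant at its lowest located minimum; in this class one molecule passes through the saddle point; all at B3LYP-D3(BJ)/def2-SVP in the gas phase, the geometries and harmonic frequencies too. Added here is the change in zero-point energy, the energy that a molecule's vibrations keep even at absolute zero. The barrier goes from 42.2 kcal/mol in electronic energy to 40.5 kcal/mol with zero-point energy: by -1.7 kcal/mol. Four in five of 192 counted reactions of the class show a correction from -1.8 kcal/mol to -1.6 kcal/mol, median -1.6 kcal/mol. Taking 1.6 kcal/mol off the electronic barrier of each of these reactions gave the one with zero-point energy to within 0.2 kcal/mol in at least four cases in five: the margin to keep. For this reaction the median correction gives 40.6 kcal/mol, the computed barrier 40.5 kcal/mol: a gap of 0.1 kcal/mol, inside the margin.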